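`CS[C:8](=[S:3])[O:4][CH2:7][CH2:6]c1ccc(C(C)=O)cc1`

H6-S3 has to form, H6-C6 and C7-O4 have to break, and you read all three off this reaction: `CS[C:8](=[S:3])[O:4][CH2:7][CH2:6]c1ccc(C(C)=O)cc1>>CS[C:8]([SH:3])=[O:4].CC(=O)c1ccc([CH:6]=[CH2:7])cc1`. The step drawn here, read from left to right, is a Chugaev elimination. What is the reactant, `CS[C:8](=[S:3])[O:4][CH2:7][CH2:6]c1ccc(C(C)=O)cc1`? Start at C8, a carbon with three neighbours: a sulfur that carries a methyl group, S3 joined by a double bond, and O4 joined by a single bond. From O4 the chain runs to C7, a methylene carbon, and on to C6, a second methylene carbon. One of the two hydrogens on C6 is H6, and C6 also bears a benzene ring with an acetyl group in the para position. Where does H6 go? It travels to the thione sulfur: H6-C6 breaks and H6-S3 forms. What happens at the oxygen? C7-O4 breaks, O4-C8 rises to a double bond, and C8-S3 drops to a single bond. And between the two carbons of the chain? C6-C7 rises to a double bond. At the saddle point the reacting atoms H6, S3, C8, O4, C7 and C6 form a ring of six atoms. Two molecules come out. In `CS[C:8](=[O:4])[SH:3]`, C8 now bears O4 as a carbonyl oxygen and S3 carries the former H6. In `[CH2:7]=[CH:6]c1ccc(C(C)=O)cc1`, C6 and C7 make up a vinyl group on the ring. Geometries from B3LYP-D3(BJ)/def2-SVP; on them electronic energies in the gas phase, barriers from the reactant at its lowest located minimum. -1.2 kcal/mol: by so much this step's barrier moves from B3LYP/def2-SVP, 38.7 kcal/mol, to B3LYP-D3(BJ)/def2-SVP, 37.5 kcal/mol. Of its class 105 steps are computed alike: for them that move has a median of -0.4 kcal/mol, and eight of ten lie between -1.7 kcal/mol and +0.7 kcal/mol: this step lies inside that span. A small median move, -0.4 kcal/mol: the allowance is what to mind; what carries over to a next step computed alike is the barrier at B3LYP/def2-SVP plus the class's median, with an allowance of 1.3 kcal/mol, as an estimate of the barrier at B3LYP-D3(BJ)/def2-SVP: in the class itself that held for eight of ten or more of the steps. Taken as it is, this step's barrier at B3LYP/def2-SVP misses the one at B3LYP-D3(BJ)/def2-SVP by 1.2 kcal/mol; the class's median added gives a sum of 38.3 kcal/mol, 0.8 kcal/mol away: within the allowance. The 105 steps counted do not include this step.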